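Which bonds change when this ring lets go of its two nitrogen atoms, and what barrier belongs to that step?

Start with what sits at the reacting atoms in the drawn reaction, `FC(F)(F)c1cccc([C:5]2=[CH:6][CH2:2][N:9]=[N:4][CH2:8]2)c1>>FC(F)(F)c1cccc([C:5]([CH:6]=[CH2:2])=[CH2:8])c1.[N:9]#[N:4]`. C2 and C8 are methylene carbons, each bonded to one ring nitrogen, C2 to N9 and C8 to N4. Next to C8 stands C5, which carries a phenyl ring with a trifluoromethyl group meta to C5; next to C2 stands C6, which carries one hydrogen. The step drawn here, read from left to right, is a retro-Diels-Alder loss of dinitrogen from a 3,6-dihydropyridazine to a diene.

Now take the molecules one at a time. The reactant is a six-membered ring of four carbons and two nitrogens, with double bonds between C5 and C6 and between N4 and N9. Two bonds break: C2-N9 and C8-N4. The two nitrogens leave as dinitrogen, and N4-N9, double in the ring, is triple in that molecule. C2-C6 rises to a double bond, and C5-C8 rises to a double bond as well. C6-C5 drops to a single bond. The carbon product is an open chain of four carbons with methylene ends at C2 and C8, and C5, an inner carbon of that chain, bears the phenyl ring.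

Every barrier is taken from the reactant at its lowest located minimum; a solvent model enters by single points alone, on the geometries optimised in the gas phase; the barriers told here are electronic energies, all at B3LYP-D3(BJ)/def2-SVP. In a conductor-like polarizable continuum model of acetonitrile this step's barrier is 11.9 kcal/mol; in the SMD (solvation model based on density) continuum model of acetonitrile it is 12.8 kcal/mol; that makes a shift of +0.9 kcal/mol. Taking the 345 counted steps of the class together, the shifts centre on a median of +0.7 kcal/mol, with eight of ten inside +0.5 kcal/mol to +0.9 kcal/mol; this step is one of the counted; it lies at the upper edge of that span. As for a further step of this class, its barrier in the conductor-like model of acetonitrile plus 0.7 kcal/mol stands for the one in the SMD model of acetonitrile, in most cases within 0.2 kcal/mol, the farthest that the span runs from its median; what the margin covers is the shift's spread among the counted steps, not a model's error. Taking this step as the case, 11.9 kcal/mol plus 0.7 kcal/mol is 12.6 kcal/mol, while the SMD model of acetonitrile gives 12.8 kcal/mol, and that leaves 0.2 kcal/mol, inside the margin; the barrier in the conductor-like model of acetonitrile, left as it is, lies 0.9 kcal/mol from the value computed in the SMD model of acetonitrile.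

How often such an estimate holds was counted on some computed cases of the class; for further cases it may hold less often.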